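`C[Si-:6](C)[S@@H+:1]C1(c2c(F)c(F)c(F)c(F)c2F)CC1>>C[SiH:6](C)[S:1]C1(c2c(F)c(F)c(F)c(F)c2F)CC1`

`C[Si-:6](C)[S@H+:1]C1(C2CC2)CC1>>C[SiH:6](C)[S:1]C1(C2CC2)CC1`

Each of the two reactions drawn here, read from left to right, is a shift of a hydrogen from sulfur to silicon in the Lewis adduct of a silylene with a single thiol molecule, the second half of the insertion into the S-H bond, computed in the gas phase.

The pentafluorophenyl member and the cyclopropyl member share one reacting core. Silicon, labelled Si6, carries two methyl groups and a formal negative charge. Sulfur, labelled S1, carries H1 and a formal positive charge, and the two atoms are bonded to each other. S1 is also bonded to a carbon of a three-membered ring. That ring carbon bears no hydrogen: two of its bonds go to the methylene groups of the ring, one goes to S1, and the fourth goes to the varied group.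

The same bonds change in both members: the Si6-H1 bond forms and the S1-H1 bond breaks.

In the pentafluorophenyl member, the varied group is a six-membered carbon ring with fluorine on five of its carbons, attached through the sixth. In the cyclopropyl member, it is a second three-membered ring, attached through one of its carbons. This group stands on neither reacting atom. It is attached to the ring carbon next to S1, and that one carbon separates it from S1.

Each product is uncharged as drawn. Si6 bears two methyl groups, the former H1 and S1, while S1 is bonded to Si6 and to the ring carbon, which still carries its varied group.

A barrier means, for both members, the height above the reactant at its lowest located minimum; the numbers compared are barriers at B3LYP-D3(BJ)/def2-SVP in the gas phase; no lower barrier is named where the two lie within 1.0 kcal/mol; the geometries come from B3LYP-D3(BJ)/def2-SVP for both kinds of energy, the harmonic frequencies from the same level; the zero-point-corrected energy is the electronic energy plus the zero-point energy of the harmonic vibrations.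

The pentafluorophenyl member comes to a barrier of 10.1 kcal/mol in electronic energy, the cyclopropyl member to one of 10.9 kcal/mol, a gap of 0.8 kcal/mol: too close to call.

In the zero-point-corrected energy one finds a barrier of 7.8 kcal/mol for the pentafluorophenyl member and of 8.9 kcal/mol for the cyclopropyl member: the pentafluorophenyl member has the lower barrier, by 1.1 kcal/mol.

From electronic energy to the zero-point-corrected energy the pentafluorophenyl member's barrier moves by -2.3 kcal/mol and the cyclopropyl member's by -2.0 kcal/mol; with its sign, as the cyclopropyl member's barrier less the pentafluorophenyl member's, the gap reads +0.8 kcal/mol and then +1.1 kcal/mol: a move of 0.3 kcal/mol.

Across 157 counted pairs of 136 reactions in this class, a gap moves by 0.1 kcal/mol in the median where a barrier moves by 2.3 kcal/mol (sizes alone), and by 0.2 kcal/mol or less in eight pairs of ten; the order that is called in electronic energy, in 58 pairs, stands in the zero-point-corrected energy in 57, is turned round in none and is too close to call in 1; the class's count takes in this pair too.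

For a further pair of this class, carry the gap over from electronic energy to the zero-point-corrected energy unchanged and allow 0.2 kcal/mol, which covers eight cases of ten; the barriers themselves move at least twice as far: 2.3 kcal/mol in the median against 0.1 kcal/mol; how true the harmonic treatment is lies outside these numbers.

Here the gap moves by 0.3 kcal/mol, which is beyond the allowance of 0.2 kcal/mol; the order of the two is too close to call in electronic energy and called in the zero-point-corrected energy, with the pentafluorophenyl member the lower.

How often such an estimate holds was counted on some computed cases of the class; for further cases it may hold less often.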